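`CC(C)OC[C:6]#[CH:8].C1CO[BH:1]O1`

The bonds to be made are C8-B1 and C6-H1, the bond to be broken is B1-H1, and the change as drawn is `CC(C)OC[C:6]#[CH:8].C1CO[BH:1]O1>>CC(C)OC/[CH:6]=[CH:8]/[B:1]1OCCO1`. Each of the two new bonds joins an atom of the alkyne to an atom of the borane. In `[CH:8]#[C:6]COC(C)C`, C6 and C8 are joined by a triple bond; C8 carries one hydrogen and stands at the end of the chain, while C6 carries the methylene group that leads to the ether oxygen, and that oxygen carries the isopropyl group. The borane `[BH:1]1OCCO1` is a five-membered ring of one boron, two oxygens and two carbons. Within it, B1 is bonded to two ring oxygens and to H1. In `CC(C)OC/[CH:6]=[CH:8]/[B:1]1OCCO1`, C6 and C8 are joined by a double bond, C8 carries the ring with B1, C6 carries the former H1, and as drawn B1 and H1 stand on the same side of that double bond, with the methylene group across from B1.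

As drawn, from left to right, this step is a hydroboration of an alkyne by a free monomeric borane, boron and hydrogen adding to one side over four centres. The path runs in one stage.

From here on numbers enter: the level is B3LYP-D3(BJ)/def2-SVP in the gas phase, the energies are given in electronic energy and a barrier is counted from the complex of the two partners, unless something else is named, and the charges are IAO charges and the bond orders are of Wiberg's kind, in the IAO basis.

What distances separate C8 from B1, C6 from H1 and B1 from H1 on the climb? Once 24% of the stretch of the path in which the bonds change lies behind, the electronic energy at B3LYP-D3(BJ)/def2-SVP in the gas phase has come to 32.6 kcal/mol above the complex of the two partners; C8-B1 measures 2.00 Å (bond order 0.30), C6-H1 measures 2.04 Å (0.02), B1-H1 measures 1.22 Å (0.86).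

Where does the transition state lie? The transition state comes at 40% of the stretch of the path in which the bonds change. How high is that point? The saddle point carries a 39.2 kcal/mol barrier above the complex of the two partners, in electronic energy at B3LYP-D3(BJ)/def2-SVP in the gas phase. The same saddle point has a 39.0 kcal/mol barrier above the complex of the two partners, in electronic energy at ωB97M-V/def2-TZVP//B3LYP-D3(BJ)/def2-SVP in the gas phase.

How far have the bond changes come there, taken over all of them? Judged by how far the bond changes have come at the transition state, 33% on average (under 40% early, over 60% late), the transition state is early; the per cent of the stretch says where it lies on the way, which is another measure. How does C8-B1 stand at the transition state beside the other two bonds? C8-B1 is further along than C6-H1 at the transition state, and at the transition state, C8-B1 is further along than B1-H1.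

Where do H1, B1 and C6 stand on the other side of the saddle point? Once 97% of the stretch of the path in which the bonds change lies behind, the electronic energy at B3LYP-D3(BJ)/def2-SVP in the gas phase has come to 7.3 kcal/mol below the complex of the two partners; C8-B1 measures 1.53 Å (bond order 0.96), C6-H1 measures 1.11 Å (0.87), B1-H1 measures 1.97 Å (0.04).

From the point at 97% of that stretch the energy has 36.2 kcal/mol yet to fall to the minimum at the product end of the path. For the step as drawn, the calculation arrives at a reaction energy that comes to -43.5 kcal/mol between the minima at the two ends of the path, in electronic energy at B3LYP-D3(BJ)/def2-SVP in the gas phase.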